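I start at the reactant end of the path, where every bond stands as drawn. The step is `CC[C:7]#[N+:8][CH2-:5].C1CC[C:6](=[O:3])C1>>CC[C:7]1=[N:8][CH2:5][O:3][C:6]12CCCC2`. I read the left side atom by atom. In `CC[C:7]#[N+:8][CH2-:5]` an ethyl group sits on C7, and C7 is triple-bonded to N8. N8 carries the formal positive charge. C5 is a methylene end on N8, and it carries the formal negative charge. The atoms I care about in this partner are C7, N8 and C5. The other partner is `C1CC[C:6](=[O:3])C1`. It is a ketone with a five-membered ring. C6 is its carbonyl carbon and O3 is its oxygen, joined to C6 by a double bond.

The step drawn here, read from left to right, is a 1,3-dipolar cycloaddition of a nitrile ylide to a carbonyl group.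

Now the right side, `CC[C:7]1=[N:8][CH2:5][O:3][C:6]12CCCC2`. Two bonds form: C7-C6 and C5-O3. The product holds two five-membered rings that share one carbon atom. The new ring runs through C7, N8, C5, O3 and C6, and C6 is the shared atom. C6-O3 drops to a single bond, and C7-N8 drops from a triple to a double bond. The ethyl group stays on C7. The product carries no formal charges.

That settles the structures. I fix my terms now. What follows is electronic energy at B3LYP-D3(BJ)/def2-SVP in the gas phase wherever nothing else is named, with each barrier counted from the complex of the two partners. Bond orders are Wiberg bond orders in the IAO basis. The path runs in one stage.

I keep my eye on two pairs of atoms, C7 with C6 and C5 with O3. 3% into the stretch of the path in which the bonds change, the electronic energy at B3LYP-D3(BJ)/def2-SVP in the gas phase stands at 5.9 kcal/mol above the complex of the two partners; C7-C6 is 2.59 Å long (bond order 0.08), C5-O3 is 2.84 Å long (0.03).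

Where does the transition state lie? The transition state comes at 47% of the stretch of the path in which the bonds change. How far have the two forming bonds got there? The two forming bonds have made 29% of their change in bond order at the transition state, on average: by that measure (under 40% early, over 60% late) it is early; where it lies on the way, in per cent of the stretch, is another measure. What do C7-C6 and C5-O3 look like at that place? 47% into the stretch of the path in which the bonds change, the electronic energy at B3LYP-D3(BJ)/def2-SVP in the gas phase stands at 11.5 kcal/mol above the complex of the two partners; C7-C6 is 2.12 Å long (bond order 0.38), C5-O3 is 2.34 Å long (0.19). How high is the barrier I have to cross? The calculation gives an 11.5 kcal/mol barrier in electronic energy above the complex of the two partners at B3LYP-D3(BJ)/def2-SVP in the gas phase, and beside it stands an 11.5 kcal/mol barrier in electronic energy above the complex of the two partners at ωB97M-V/def2-TZVP//B3LYP-D3(BJ)/def2-SVP in the gas phase.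

I commit to that and move on. Then I look once more at C7-C6 and C5-O3. 98% into the stretch of the path in which the bonds change, the electronic energy at B3LYP-D3(BJ)/def2-SVP in the gas phase stands at 33.5 kcal/mol below the complex of the two partners; C7-C6 is 1.61 Å long (bond order 0.93), C5-O3 is 1.58 Å long (0.86). At 98% of that stretch the path is not yet at its end: the energy there lies 10.6 kcal/mol above the minimum at the product end of the path. The step has a reaction energy of -44.1 kcal/mol in electronic energy between the minima at the two ends of the path at B3LYP-D3(BJ)/def2-SVP in the gas phase. With the geometries unchanged, a better level, ωB97M-V/def2-TZVP, gives this step a reaction energy of -52.3 kcal/mol.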